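In `O[CH:3]=[O:4].C=C[CH2:8][NH2:7]>>O[CH2:3][OH:4].[H]/[N:7]=[CH:8]/C=C` the bonds to be made are C3-H8 and O4-H7, and the bonds to be broken are H8-C8 and H7-N7. The bonds that change in this step: a carbon-hydrogen bond forms, a hydrogen-oxygen bond forms, a carbon-hydrogen bond breaks, a hydrogen-nitrogen bond breaks, a carbon-nitrogen single bond becomes a double bond and a carbon-oxygen double bond becomes a single bond; the members of its class, steps that start from two molecules, drawn from a public data set and recomputed here, share this pattern. For the class it counts which bonds change and which of them share an atom, nothing else in the molecules; no member has more than 9 non-hydrogen atoms.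

The two molecules are formic acid, `[O:4]=[CH:3]O`, and allylamine, `C=C[CH2:8][NH2:7]`. In formic acid, C3 is the carboxyl carbon: it carries a hydroxyl group, a hydrogen and the doubly bonded oxygen O4, which bears no hydrogen as drawn. In allylamine, C8 is the methylene carbon that links the vinyl group to the amino nitrogen N7; H8 is one of the two hydrogens on C8, and H7 is one of the two hydrogens on N7. The amine gives up H8 and H7 from neighbouring atoms: H8 passes to C3 and H7 passes to O4. C3-O4 drops to a single bond, and C8-N7 rises to a double bond. At the saddle point the reacting atoms form a ring of six atoms. The products are methanediol, `O[CH2:3][OH:4]`, in which C3 bears two hydroxyl groups and two hydrogens, and the imine `[H]/[N:7]=[CH:8]/C=C`, in which C8 bears the vinyl group and one hydrogen, and N7 bears one hydrogen.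

The geometries come from B3LYP-D3(BJ)/def2-SVP; the barriers, electronic energies in the gas phase, count from the separated molecules. Between M06-2X/def2-TZVP and ωB97M-V/def2-TZVP this step's barrier moves by +1.6 kcal/mol: from 44.0 kcal/mol to 45.6 kcal/mol. Its class, 47 steps computed alike, has a median of +1.3 kcal/mol for that change, with eight of ten from +0.7 kcal/mol to +2.2 kcal/mol: this step lies inside that span. Take the barrier at M06-2X/def2-TZVP of a next step computed alike and add the median of its class; the barrier at ωB97M-V/def2-TZVP should lie within 0.9 kcal/mol of that: it held in eight of ten or more of these steps. Taken as it is, this step's barrier at M06-2X/def2-TZVP misses the one at ωB97M-V/def2-TZVP by 1.6 kcal/mol; with the median added the sum reads 45.3 kcal/mol and misses by 0.3 kcal/mol: within the allowance. This step is itself among the 47 steps counted.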